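The alcohol `C=[CH:5][CH:8](C)[OH:7]` carries at C8 a hydroxyl group made up of O7 and H7, a methyl group, one hydrogen and a vinyl group, which is joined to C8 through C5. C5 itself bears one hydrogen and a methylene end. Its partner `O=[C:2]=[NH:9]`, isocyanic acid, has at C2 a double bond to N9 and a double bond to an oxygen atom, and C2 carries no hydrogen; N9 bears one hydrogen besides H7's future place. The step as drawn is `C=[CH:5][CH:8](C)[OH:7].O=[C:2]=[NH:9]>>C[CH:8]=[O:7].C=[CH:5][C:2](=O)[NH2:9]`. What is called its class here: steps of two public data sets, computed anew, whose bonds form, break and change in order between the same elements and in the same pattern as this one's. Six atoms react: C2, C5, C8, O7, H7 and N9. Two bonds form and two break. The vinyl group moves from the alcohol carbon to the carbon of the partner: C8-C5 breaks and C2-C5 forms. In the same step H7 moves from oxygen to nitrogen: O7-H7 breaks and N9-H7 forms. C8-O7 rises to a double bond, and C2-N9 drops to a single bond. At the transition state the six reacting atoms form a ring, in the sequence C2, C5, C8, O7, H7, N9. The methyl group and the hydrogen on C8, the methylene end and the hydrogen on C5, and the oxygen on C2 take no part in the bond changes as drawn. Two molecules emerge. One is acetaldehyde, `C[CH:8]=[O:7]`, a new aldehyde group at C8. The other is acrylamide, `C=[CH:5][C:2](=O)[NH2:9]`, in which C2 now bears the vinyl group, and N9 now bears two hydrogens. The geometries come from B3LYP-D3(BJ)/def2-SVP; the barriers, electronic energies in the gas phase, count from the separated molecules. -5.1 kcal/mol: by so much this step's barrier moves from B3LYP/def2-SVP, 46.1 kcal/mol, to B3LYP-D3(BJ)/def2-SVP, 41.0 kcal/mol. For that change the class's median is -6.7 kcal/mol over 130 steps computed alike; eight of ten lie between -8.1 kcal/mol and -5.5 kcal/mol; this step lies over the upper end of that span. A next step of this class computed alike: its barrier at B3LYP/def2-SVP plus the class's median, give or take 1.4 kcal/mol, is what to expect at B3LYP-D3(BJ)/def2-SVP: it held in eight of ten or more of these steps. For this step the sum did not come within the allowance: 39.4 kcal/mol, 1.6 kcal/mol from its barrier at B3LYP-D3(BJ)/def2-SVP; taken as it is, the barrier at B3LYP/def2-SVP misses that at B3LYP-D3(BJ)/def2-SVP by 5.1 kcal/mol; this step is itself among the 130 steps counted.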